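Sulfur and silicon are the reacting atoms here, and their groups stand in the drawing: `COc1cccc(C(C)(C)[S@@H+:4][SiH2-:2])c1>>COc1cccc(C(C)(C)[S:4][SiH3:2])c1`.

As drawn, from left to right, this step is a shift of a hydrogen from sulfur to silicon in the Lewis adduct of a silylene with a single thiol molecule, the second half of the insertion into the S-H bond, computed in the gas phase.

In the reactant, S4 bears the hydrogen H4, the silicon Si2 and a carbon that carries two methyl groups and an aryl ring. The methoxy group on that ring stands meta to this carbon. S4 has a formal positive charge. Si2 has a formal negative charge and bears two hydrogens of its own. H4 and Si2 are both bonded to S4, with one atom between them. In this step the S4-H4 bond breaks and the Si2-H4 bond forms. The new bond is the one thing the product gains: Si2 now bears three hydrogens and is neutral, while S4 is a neutral sulfur bearing Si2 and the carbon with the two methyl groups.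

Counted from the reactant at its lowest located minimum: electronic energies, gas phase, geometries from B3LYP-D3(BJ)/def2-SVP throughout. This step's barrier is 20.0 kcal/mol at M06-2X/def2-TZVP and 21.1 kcal/mol at ωB97M-V/def2-TZVP: it moves by +1.1 kcal/mol. In its class 141 steps are computed alike, median move +1.0 kcal/mol; eight of ten of those steps lie between +0.7 kcal/mol and +1.3 kcal/mol: this step lies inside that span. What carries over to a next step computed alike is the barrier at M06-2X/def2-TZVP plus the class's median, with an allowance of 0.3 kcal/mol, as an estimate of the barrier at ωB97M-V/def2-TZVP: in the class itself that held for eight of ten or more of the steps. With no median added, this step's two barriers, 20.0 kcal/mol and 21.1 kcal/mol, are 1.1 kcal/mol apart; the class's median added gives a sum of 21.0 kcal/mol, 0.1 kcal/mol away: within the allowance. None of the 141 steps counted is this step.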